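`Clc1ccc([C:2]([CH:3]=[C:1]=[O:10])=[O:5])cc1.C[C:4](C(F)(F)F)=[O:9]>>C[C@@:4]1(C(F)(F)F)[O:5][C:2](c2ccc(Cl)cc2)=[CH:3][C:1](=[O:10])[O:9]1`

`N#CC[C:2](=[O:5])[CH:3]=[C:1]=[O:10].C[C:4](C(F)(F)F)=[O:9]>>C[C@:4]1(C(F)(F)F)[O:5][C:2](CC#N)=[CH:3][C:1](=[O:10])[O:9]1`

The two reactions shown share their class: either one, taken from left to right as drawn, is a [4+2] cycloaddition of an alpha-oxoketene with a carbonyl compound to a 1,3-dioxin-4-one.

In the 4-chlorophenyl member and the cyanomethyl member alike, the partner on the left-hand side is one ketone, whose carbonyl carbon C4 carries a methyl group and a trifluoromethyl group and is doubly bonded to O9. Beside it stands the alpha-oxoketene: a ketene unit, O10 on C1 and C1 on C3, with C3 joined to the carbonyl carbon C2, which is doubly bonded to O5. The right-hand side of each reaction is one cyclic molecule. Its ring runs C4, O5, C2, C3, C1, O9 and back to C4. Two bonds are new on the right-hand side, O5-C4 and C1-O9, and no connection between labelled atoms is gone. What is gone is multiple bonding: O5-C2 drops to a single bond, C4-O9 drops to a single bond and C3-C1 drops to a single bond, while C2-C3 rises to a double bond.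

The one group that is changed stands on C2: a 4-chlorophenyl group in the 4-chlorophenyl member, a cyanomethyl group in the cyanomethyl member. On the left-hand side it sits on the carbonyl carbon of the alpha-oxoketene, on the right-hand side on the ring carbon between O5 and C3. On either side it is attached directly to an atom whose bonds change, and the chlorine atom and the cyano group stand further off.

Both reaction energies are defined alike: the difference between the separate, relaxed molecules of the two sides, with the left-hand side subtracted; at neither level is a structure relaxed again: reactants and products stand as optimised at B3LYP-D3(BJ)/def2-SVP; lower means further towards the negative; at 1.0 kcal/mol or less apart, two reaction energies are too close to call; the reaction energies compared are electronic ones, for the gas phase.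

At B3LYP-D3(BJ)/def2-SVP, -33.3 kcal/mol is computed as the reaction energy of the 4-chlorophenyl member, -30.3 kcal/mol as that of the cyanomethyl member: the 4-chlorophenyl member is lower in reaction energy by 3.0 kcal/mol.

For the reaction energy at ωB97M-V/def2-TZVP the calculation returns -30.4 kcal/mol for the 4-chlorophenyl member and -28.2 kcal/mol for the cyanomethyl member; the 4-chlorophenyl member's reaction energy is the lower of the two, by 2.2 kcal/mol.

The difference, the cyanomethyl member's reaction energy less the 4-chlorophenyl member's, is what a formal exchange would cost or give: the cyanomethyl member's reaction forwards together with the 4-chlorophenyl member's backwards.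

The 4-chlorophenyl member's reaction energy shifts by +2.9 kcal/mol between B3LYP-D3(BJ)/def2-SVP and ωB97M-V/def2-TZVP; the cyanomethyl member's shifts by +2.1 kcal/mol; the difference between the two changes by 0.8 kcal/mol, from +3.0 kcal/mol to +2.2 kcal/mol.

In this class, where 824 pairs of 468 reactions are counted, a reaction energy shifts by 1.3 kcal/mol in the median, a difference by 0.6 kcal/mol (sizes only); eight in ten differences change by 1.4 kcal/mol at most; 551 pairs can be ranked at B3LYP-D3(BJ)/def2-SVP, and at ωB97M-V/def2-TZVP the ranking is unchanged in 472, reversed in 1 and lost, as too close, in 78; this pair was itself counted.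

Looking ahead to the next pair of this class, carry the difference at B3LYP-D3(BJ)/def2-SVP over unchanged; eight times out of ten the difference at ωB97M-V/def2-TZVP lies within 1.4 kcal/mol of that; the ranking is kept in 472 of 551 ranked pairs; the 0.6 kcal/mol of a difference compares with 1.3 kcal/mol for a reaction energy on its own: at least double; agreement between the two settings is counted; the accuracy of either level is a separate matter.

This pair: a change of 0.8 kcal/mol in the difference, within the 1.4 kcal/mol that covers eight pairs in ten; the 4-chlorophenyl member stays the lower member, at B3LYP-D3(BJ)/def2-SVP and at ωB97M-V/def2-TZVP.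

How often such an estimate holds was counted on some computed cases of the class; for further cases it may hold less often.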